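A: Looking at `C[C:3](C)([C:2](=O)O)[CH:8](N)[NH2:6]`, the forecaster thought at once of a four-centre fragmentation. The carboxyl carbon C2 sits on the quaternary carbon C3, and the amino nitrogen N6 hangs on the neighbouring carbon C8.

B: What has to change in the drawing?

A: C2-N6 forms, C3-C2 breaks and C8-N6 breaks. The carbon-carbon link C3-C8 rises to a double bond. The products are `CC(C)=CN` and `NC(=O)O`.

B: And the reasoning toward a barrier?

A: The forecaster pictured C2 swinging from C3 over to N6 in one step. It reasoned that the migrating carbon would have to be partly bonded to both C3 and N6 in a ring of four atoms, and that overlap in such a ring should be poor. The forecaster thought the two methyl groups on C3 and the second amino group on C8 should help somewhat. Even so, the climb was expected to be expensive.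

B: What did it expect for the place of the saddle point on the path?

A: The forecaster argued from the bookkeeping of bonds. It reasoned that the bonds given up and the bonds won should roughly balance, so that the step should be close to thermoneutral. From that the forecaster inferred that the transition state should be central.

B: And the two breaking bonds?

A: The forecaster expected C3-C2 to be clearly stretched as the carboxyl carbon departs. The forecaster expected C8-N6 to lengthen as well, while the new double bond should be developing.

B: Then to the optimised saddle point. Is it a proper one, and what moves in it?

A: Its vibrational analysis has a single imaginary frequency of 249i cm-1. Within that mode, C8-N6 makes up 90% of the stretching of the three forming and breaking bonds in the imaginary mode.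

B: Start with the carbon-carbon bond that has to go. How long is it?

A: The reactant minimum has C3-C2 at 1.53 Å at the reactant end of the path. The saddle point has C3-C2 at 1.63 Å at the transition state. The forecast of 2.10 Å for C3-C2 was 0.47 Å too long.

B: Now the bond from the aminal carbon to nitrogen.

A: The path begins with C8-N6 at 1.47 Å at the reactant end of the path, and the saddle-point geometry shows C8-N6 at 2.15 Å at the transition state. On this distance, the forecast of 1.95 Å for C8-N6 was 0.20 Å too short.

B: And the new bond to nitrogen?

A: The calculation finds C2-N6 at 1.55 Å, and the path closes with C2-N6 at 1.35 Å at the product end of the path.

B: Lengths are one measure. How far have the bonds come in terms of bond order?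

A: A word on definitions: charges are IAO charges and bond orders are Wiberg bond orders in the IAO basis, at B3LYP-D3(BJ)/def2-SVP. On that measure, C8-N6 stands at 67% of its change in bond order at the transition state, and C2-N6 stands at 65% of its change in bond order.

B: And the carbon-carbon bond?

A: C3-C2 stands at 17% of its change in bond order. The two breaking bonds can be set side by side: the bond order of C8-N6 at the transition state, 0.33, is smaller than that of C3-C2, 0.77.

B: Does the sequence along the whole path say the same?

A: Along the path C3-C2 lags behind C8-N6, and along the path C3-C2 lags behind C2-N6. For all that, the path runs in one stage.

B: What about the link that becomes the double bond?

A: The saddle point carries a C3-C8 bond order of 1.03 at the transition state.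

B: Averaged over the bonds, where does the saddle point stand?

A: The three forming and breaking bonds have made 49% of their change in bond order on average. Regarding its place on the path, the blind forecast that the transition state would be central holds: the transition state is central.

B: Do the charges on the ring atoms move?

A: For nitrogen the analysis has N6 with a charge of -0.57 e at the reactant end of the path and N6 with a charge of -0.53 e at the transition state. For the carboxyl carbon it has C2 with a charge of 0.53 e at the reactant end of the path and C2 with a charge of 0.51 e at the transition state.

B: That leaves the energies. Under which convention?

A: Here energies are given in electronic energy at ωB97M-V/def2-TZVP//B3LYP-D3(BJ)/def2-SVP in the gas phase, unless something else is named, and a barrier is counted from the minimum at the reactant end of the path. The two ends of the path are separated by a 0.3 kcal/mol reaction energy in electronic energy between the minima at the two ends of the path at ωB97M-V/def2-TZVP//B3LYP-D3(BJ)/def2-SVP in the gas phase.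

B: And how high is the climb?

A: The four-membered saddle point stands for a 47.6 kcal/mol barrier in electronic energy above the minimum at the reactant end of the path at ωB97M-V/def2-TZVP//B3LYP-D3(BJ)/def2-SVP in the gas phase. The blind forecast of 52.0 kcal/mol for the barrier in electronic energy above the minimum at the reactant end of the path at ωB97M-V/def2-TZVP//B3LYP-D3(BJ)/def2-SVP in the gas phase was 4.4 kcal/mol too high.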